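The forecaster could see the structures and the bonds that change, and it could see no number of the calculation. The step is drawn as `[BH3-:7][NH3+:8].C[C:1](C)=[N:9]c1ccccc1F>>[BH2:7][NH2:8].C[CH:1](C)[NH:9]c1ccccc1F`. The step drawn here, read from left to right, is a transfer of two hydrogens from an amine borane to an imine. Partner A is `[BH3-:7][NH3+:8]`, which bears H7, H8, B7 and N8, and partner B is `C[C:1](C)=[N:9]c1ccccc1F`, which bears C1 and N9. In partner A, H7 stands on boron B7 and H8 on nitrogen N8, with a formal negative charge on B7 and a formal positive charge on N8. In partner B, C1 carries two methyl groups and is double-bonded to N9, which carries the ortho-fluorophenyl ring. H8-N9 and H7-C1 form, H8-N8 and B7-H7 break, and C1-N9 drops to a single bond.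

The forecaster expected the two transfers to run out of step. It reasoned that H7 would go first because the bond to boron should be loosely held and C1 should be electrophilic. It expected the ortho-fluorophenyl group to add to that by pulling electron density off N9. H7-C1 should then stand at a partly formed length at the saddle point. The forecaster reasoned that the transfer of H8 would trail because N9 should become a good base only once the incoming hydride had given it negative charge. H8-N8 should be only slightly stretched at the saddle point, with H8 still on N8. The forecaster reasoned that the free-energy climb should consist of an electronic part plus the entropic cost of bringing two molecules together. The forecaster expected the step to be exergonic, and it concluded that the transition state should be central.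

Energies open the calculation's account. Energies are given in free energy (harmonic, 1 M) at PBE0-D3(BJ)/def2-TZVP//B3LYP-D3(BJ)/def2-SVP in the gas phase, unless something else is named, and a barrier is counted from the separated molecules. The whole step carries a reaction energy of -26.5 kcal/mol in free energy (harmonic, 1 M) between the separate, relaxed molecules of the two sides at PBE0-D3(BJ)/def2-TZVP//B3LYP-D3(BJ)/def2-SVP in the gas phase. For the two partners at the saddle point, the 27.4 kcal/mol of electronic energy to distort partner A, the 15.9 kcal/mol of electronic energy to distort partner B and the electronic interaction energy of -38.5 kcal/mol between them add up to the barrier of 4.8 kcal/mol in electronic energy above the separated molecules at B3LYP-D3(BJ)/def2-SVP in the gas phase. The calculation assigns the step a 16.1 kcal/mol barrier in free energy (harmonic, 1 M) above the separated molecules at PBE0-D3(BJ)/def2-TZVP//B3LYP-D3(BJ)/def2-SVP in the gas phase. The blind forecast of 26.0 kcal/mol for the barrier in free energy (harmonic, 1 M) above the separated molecules at PBE0-D3(BJ)/def2-TZVP//B3LYP-D3(BJ)/def2-SVP in the gas phase came out 9.9 kcal/mol too high.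

The geometry comes next. On the carbon side the path reaches H7-C1 measuring 1.10 Å at the product end of the path, and the optimised structure has H7-C1 measuring 1.47 Å at the transition state. The forecast of 1.45 Å for H7-C1 came out 0.02 Å too short, which counts as a hit. The bond that breaks on the nitrogen side has H8-N8 measuring 1.04 Å at the reactant end of the path and H8-N8 measuring 1.22 Å at the transition state. The forecast of 1.15 Å for H8-N8 came out 0.07 Å too short, which counts as a hit. The same saddle point also has H8-N9 measuring 1.37 Å and B7-H7 measuring 1.36 Å.

In the frontier orbitals of the separate partners, the gap from the HOMO of partner A to the LUMO of partner B at B3LYP-D3(BJ)/def2-SVP, 6.6 eV, is larger than the gap from the HOMO of partner B to the LUMO of partner A at B3LYP-D3(BJ)/def2-SVP, 6.2 eV. The bond orders are of Wiberg's kind, in the IAO basis and the charges are IAO charges, at B3LYP-D3(BJ)/def2-SVP. Across the saddle point, partner A has given up 0.14 e of charge at the transition state, and partner B has taken up 0.14 e of charge at the transition state. For the two bonds that form, the bond order of H8-N9 at the transition state, 0.38, and that of H7-C1, 0.37, are about the same. For the two bonds that break, the bond order of H8-N8 at the transition state, 0.52, and that of B7-H7, 0.55, are about the same. The imine carbon-nitrogen bond has a bond order of 1.34 for C1-N9 at the transition state, and the boron-nitrogen bond has a bond order of 0.94 for B7-N8. H7-C1 has covered 40% of the way to its product bond order, and H8-N8 has covered 36% of the way to its product bond order. The two transfers thus run more nearly in step than the forecaster expected. Along the path the bonds change in one stage. On average the four forming and breaking bonds stand at 39% of their change in bond order at the transition state. The blind forecast that the transition state would be central does not hold: this is an early transition state.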